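Which bonds have to be made and broken in `CC(=O)[N-:3][N+:1](C)=[CH2:9].C/[CH:7]=[CH:2]/[N+](=O)[O-]>>CC(=O)[N:3]1[N:1](C)[CH2:9][C@H:2]([N+](=O)[O-])[C@H:7]1C`?

Two new bonds have to be made, C9-C2 and N3-C7, and each of them joins one molecule to the other. The step drawn here, read from left to right, is a 1,3-dipolar cycloaddition of an azomethine imine to an alkene. On the left stand two separate molecules. One is the azomethine imine, an open chain of three atoms running from C9 through N1 to N3. C9 is a methylene end, joined to N1 by a double bond. N1 carries a positive formal charge and a methyl group. N3 carries a negative formal charge and an acetyl group. The other molecule is the alkene, with its trans double bond between C7 and C2. A nitro group stands on C2 and a methyl group on C7. On the right stands a single molecule, a five-membered ring of N3, N1, C9, C2 and C7. The new bond C9-C2 links the methylene end to the carbon with the nitro group, and the new bond N3-C7 links the acetyl-bearing nitrogen to the carbon with the methyl group. C9-N1 drops to a single bond, and C2-C7 drops to a single bond. The formal charges on N1 and N3 are gone. C2 and C7 are drawn as stereocentres in the product.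

Throughout this class two molecules become one; each reaction energy is the difference between the separate, relaxed molecules of the two sides: what the product side has, less what the reactant side has; a single level serves throughout, B3LYP-D3(BJ)/def2-SVP in the gas phase, for geometries and harmonic frequencies too; free energies are for ideal gases at 298.15 K, each species at 1 atm. A correction of +18.5 kcal/mol leads from this step's reaction energy of -46.8 kcal/mol in electronic energy to -28.3 kcal/mol in free energy. By itself the entropy term is +14.8 kcal/mol: of two molecules' translation and rotation only one molecule's is left in the product; zero-point energy and thermal enthalpy make up the other +3.7 kcal/mol of the correction. Whatever the class, over 22,021 computed steps in which two molecules become one, the largest with 28 non-hydrogen atoms, the middle one of the corrections is +18.1 kcal/mol; four in five stay between +16.1 kcal/mol and +19.7 kcal/mol; for a step whose class is not counted, that gives: electronic reaction energy plus 18.1 kcal/mol, margin 2.0 kcal/mol. That count is mostly of cycloadditions, though, and a whole class of any kind can lie outside its margin, often at about 15 kcal/mol. +18.7 kcal/mol is the median correction of 238 counted steps of this one class; four in five of them lie from +17.7 kcal/mol to +19.7 kcal/mol; the step told here stands inside that range. The class's rule gives a further step's reaction energy in free energy as its electronic reaction energy plus 18.7 kcal/mol, give or take 1.0 kcal/mol, as far as that range reaches from the median; the two margins come from how far the corrections scatter; the error of the level itself is in neither. For this step the coarser estimate is -28.7 kcal/mol, the computed value -28.3 kcal/mol: 0.4 kcal/mol away, inside the coarser rule's margin of 2.0 kcal/mol. The class's rule, worked likewise: -46.8 kcal/mol plus 18.7 kcal/mol gives -28.1 kcal/mol, 0.2 kcal/mol from the computed -28.3 kcal/mol, inside the class's margin of 1.0 kcal/mol; of the two the class's rule lands nearer.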